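`Br[C:6]([CH:7]=[CH2:1])=[CH2:5].CC/[CH:3]=[N:8]/C`

Both reactions start from the same imine, `CC/C=N/C`, and from a diene with the same carbon chain, C5, C6, C7 and C1. The bromo reaction as drawn is `Br[C:6]([CH:7]=[CH2:1])=[CH2:5].CC/[CH:3]=[N:8]/C>>CC[C@H:3]1[CH2:1][CH:7]=[C:6](Br)[CH2:5][N:8]1C`. Two bonds form, C1-C3 and C5-N8, and a six-membered ring closes. In that ring C3-N8, C1-C7 and C6-C5 each drop to a single bond, and C7-C6 rises to a double bond. Both reactions also share an exo transition state, with the reacting atoms in a ring of six atoms.

One group differs: the halogen on C6. The bromo member uses the diene `[CH2:1]=[CH:7][C:6](=[CH2:5])Br`, the fluoro member the diene `[CH2:1]=[CH:7][C:6](=[CH2:5])F`. C6 takes part in neither new bond. It is bonded directly to C5, one end of the C5-N8 bond, and it stands two bonds away from C1, one end of the C1-C3 bond. Three questions are open. How high is the barrier in each member? What does each new bond look like at the transition state? Where does each reaction end?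

The setting, unless another is named: electronic energy, ωB97M-V/def2-TZVP//B3LYP-D3(BJ)/def2-SVP, the gas phase, with a barrier measured from the separated molecules. Between the two halogens, going from the bromo member to the fluoro member raises the barrier in electronic energy above the separated molecules at ωB97M-V/def2-TZVP//B3LYP-D3(BJ)/def2-SVP in the gas phase by 3.4 kcal/mol, from 23.5 kcal/mol to 26.9 kcal/mol.

The transition states come next, starting at the neighbour of C6. What length does C5-N8 have in each member? C5-N8 at the transition state of the bromo member, 1.89 Å, is shorter than that bond at the transition state of the fluoro member, 1.97 Å. At the opposite end of the diene stands C1, and the same question applies to C1-C3. C1-C3 at the transition state of the bromo member, 2.56 Å, is longer than that bond at the transition state of the fluoro member, 2.34 Å.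

Lengths alone leave open how far the bonds have come. Bond orders are Wiberg bond orders in the IAO basis, at B3LYP-D3(BJ)/def2-SVP. The mean share of their change in bond order that the two forming bonds have made at the transition state of the bromo member, 36%, and that at the transition state of the fluoro member, 39%, are about the same. The transition state is early in both members. In the bromo structure, which of the two new bonds has come further? At the transition state of the bromo member, C5-N8 is further along than C1-C3. How evenly do the two bonds change in each member? The synchronicity at the transition state of the bromo member, 0.63, is smaller than that at the transition state of the fluoro member, 0.82.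

Each path ends in its ring, `CC[C@H]1CC=C(Br)CN1C` for the bromo member and `CC[C@@H]1CC=C(F)CN1C` for the fluoro member. For these two products, the reaction energy in electronic energy between the separate, relaxed molecules of the two sides at ωB97M-V/def2-TZVP//B3LYP-D3(BJ)/def2-SVP in the gas phase for the bromo member, -34.1 kcal/mol, is lower than that for the fluoro member, -31.7 kcal/mol. The level of the geometries supplies its own pair of barriers: the barrier in electronic energy above the separated molecules at B3LYP-D3(BJ)/def2-SVP in the gas phase for the fluoro member, 21.0 kcal/mol, is higher than that for the bromo member, 17.6 kcal/mol.

Does the C1-C3 distance at the transition state go along with the barrier?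

In this pair the lower barrier in electronic energy above the separated molecules at ωB97M-V/def2-TZVP//B3LYP-D3(BJ)/def2-SVP in the gas phase goes with the longer C1-C3 distance at the transition state.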